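`[Ni:2]([C@@H:1](C(OC)=O)[CH2:6]c1c(cccc1)/C=C/C(OCCc1ccccc1)=O)(<-[P:3](C)(c1ccccc1)C)[Cl:4]`

The organic partner is an alkyl group held on Ni2 through C1. C1 carries a methyl ester and is bonded to C6, which carries H6, another hydrogen and a benzene ring. The neighbouring position of that ring bears an unsaturated side chain, a carbon-carbon double bond ending in a phenylethyl ester. The step reads: `[Ni:2]([C@@H:1](C(OC)=O)[CH2:6]c1c(cccc1)/C=C/C(OCCc1ccccc1)=O)(<-[P:3](C)(c1ccccc1)C)[Cl:4]>>[NiH:2]<-1([Cl:4])(<-[CH:6](=[CH:1]1C(=O)OC)c1ccccc1/C=C/C(=O)OCCc1ccccc1)<-[P:3](c1ccccc1)(C)C`. As drawn, the step is a beta-hydride elimination at nickel. At the start Ni2 bears dimethylphenylphosphine and chloride. The source of coordinates and energies is a neural network potential named OrbMol v2. By the drawing, Ni2-H6 forms while C6-H6 breaks; C6 joins Ni2 as part of the bound alkene. This is one step of the cycle, from a complex treated as already formed. At the start H6 and C6 are held by Ni2 in an agostic contact that is not drawn. The methyl ester stays on C1, and the side-chain double bond stays off the metal at both ends of the step.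

The forecaster was given the drawing, the kind of step, the method and a note on the starting form, and no number. The forecaster read the start as a neutral square-planar nickel alkyl whose C6-H6 bond already leaned on the metal, with much of the geometric work done and H6 left only to slide from carbon to metal as C1 and C6 became a side-on alkene. It took first-row metals to do this easily and judged that the agostic contact had already paid part of the cost, which pointed to a low barrier. Several features seemed to help: chloride, a weak partner opposite H6, left the growing hydride well placed, and swapping the alkyl at C1, opposite the phosphine, for a softer alkene relieved an uncomfortable pairing of strong donors. The forecaster judged the new alkene, with an ester on C1 and an aryl group on C6, to be conjugated and electron-poor, a good acceptor of back-donation from the metal, and reasoned that the ester polarised C6-H6 somewhat yet also stabilised the bond to C1, at some cost once that bond was converted. Against this, it weighed the breaking of a carbon-hydrogen bond and a strong metal-alkyl bond, only partly repaid by a metal-hydride bond and a pi contact, along with the lost agostic stabilisation. It therefore expected the product to lie slightly uphill, with the saddle only a little above it. At the saddle, it placed Ni2-H6 already near a true hydride bond, a little longer than in the product.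

All three points were computed with paired spins, as a singlet. The hydrogen in transit comes first. In the reactant form Ni2-H6 is 1.63 Å, at the saddle point 1.44 Å, in the product form 1.43 Å, and C6-H6 is 1.22 Å in the reactant form. The guess for Ni2-H6 at the saddle, 1.47 Å, came out 0.03 Å too long. The saddle-point length of C6-H6 is left out, as the method fixes it less well. The bonds of the organic partner follow. In the reactant form Ni2-C6 reads 2.13 Å, and in the reactant form Ni2-C1 is 1.91 Å, at the saddle point 2.01 Å. At the transition state C1-C6 measures 1.40 Å; it is 1.47 Å in the reactant form and 1.37 Å in the product form. At the end the two groups on the bound alkene stand on opposite sides of the double bond. The bonds to the two ligands come next. At the saddle point Ni2-P3 reads 2.17 Å; it is 2.24 Å in the reactant form and 2.14 Å in the product form, and Ni2-Cl4 passes from 2.16 Å in the reactant form to 2.20 Å at the transition state and to 2.22 Å in the product form. On Ni2, C1 lies opposite P3 at the start and the former H6 opposite Cl4 at the end; rearranged forms were not computed. OrbMol v2 imitates ωB97M-V/def2-TZVPD; a small network taught at that level on similar steps corrected its electronic energies. Zero-point energy is missing from the electronic energies, and a hydrogen moves in this step. The scale is gas-phase electronic energy, from the starting minimum. This step has a 5.6 kcal/mol barrier. The barrier comes from a single starting conformer. The guess for the barrier, 7.0 kcal/mol, lay 1.4 kcal/mol too high. The second minimum sits 4.1 kcal/mol above the first. The guess for the end minus the start, 3.0 kcal/mol, came out 1.1 kcal/mol too low. In one direction, forward or back, the barrier lies near the method's error, and counting zero-point energy, less than one kcal/mol is left of the reverse barrier.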